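`C/[CH:7]=[N:3]\N.[H]/N=[C:6](/C)[NH2:4]`

Let us put the bond changes on the board. C6-C7 forms, N4-N3 forms, and C6-N4 breaks. The partners are `C/[CH:7]=[N:3]\N` and `[H]/N=[C:6](/C)[NH2:4]`, and what comes out is `[H]/N=[C:6](/C)[CH:7](C)[N:3](N)[NH2:4]`.

We read the drawings as they stand. In one partner C7 carries a methyl group and is double-bonded to N3, and N3 carries an amino group. In the other, C6 carries a methyl group, an imine nitrogen and the amino nitrogen N4. In the product C6 sits on C7 and N4 sits on N3, so the amino group has left its carbon and the carbon-nitrogen double bond of the other partner has taken up both fragments. C7-N3 drops to a single bond. At the saddle point the reacting atoms C6, C7, N3 and N4 form a ring of four atoms.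

The saddle point and the minima on both sides of it are optimised at B3LYP-D3(BJ)/def2-SVP in the gas phase; the remaining levels are single points on those structures.

Two questions are open. How high is this barrier at the level that found the structures? And what number does each of the remaining levels put on it?

We fix our convention before any energy goes on the board: what follows is electronic energy at B3LYP-D3(BJ)/def2-SVP in the gas phase wherever nothing else is named, with each barrier counted from the separated molecules.

Now we write the barriers in a row, and keeping the structures of the saddle point and of the minima on both sides as B3LYP-D3(BJ)/def2-SVP gave them, the barrier in electronic energy above the separated molecules in the gas phase is 75.2 kcal/mol at B3LYP-D3(BJ)/def2-SVP, 82.1 kcal/mol at B3LYP/def2-SVP, 81.9 kcal/mol at M06-2X/def2-TZVP and 80.2 kcal/mol at ωB97M-V/def2-TZVP.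

Next we take the differences against the level of the structures, in that same order of levels. We begin with the level that shares its basis set: in electronic energy in the gas phase, the change from B3LYP-D3(BJ)/def2-SVP to B3LYP/def2-SVP//B3LYP-D3(BJ)/def2-SVP raises the barrier, counted from the separated molecules, by 6.9 kcal/mol. We move on to the next entry in the row, where in electronic energy in the gas phase, the change from B3LYP-D3(BJ)/def2-SVP to M06-2X/def2-TZVP//B3LYP-D3(BJ)/def2-SVP raises the barrier, counted from the separated molecules, by 6.7 kcal/mol. For the final entry in the row, in electronic energy in the gas phase, the change from B3LYP-D3(BJ)/def2-SVP to ωB97M-V/def2-TZVP//B3LYP-D3(BJ)/def2-SVP raises the barrier, counted from the separated molecules, by 4.9 kcal/mol.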